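`O=[N+]([O-])c1cccc([C@:11]23[CH:8]=[CH:3][C@H:7]([CH:2]=[CH:5]2)[CH2:6][CH2:4]3)c1`

How high is the barrier for this bicyclic compound to lose its two-carbon bridge, and how much does that number differ from one level of theory to another?

Let us begin with the structure as drawn. C11 is a bridgehead carbon, and it carries a nitrophenyl ring, with the nitro group meta to the bond that joins the ring to C11. Inside the cage, C11 is bonded to C8, C5 and C4. The opposite bridgehead, C7, carries one hydrogen and is bonded to C3, C2 and C6. Three bridges span these two carbons: two hold a double bond as drawn, C8-C3 and C2-C5, and the third is the saturated pair C6 and C4.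

Here is the reaction: `O=[N+]([O-])c1cccc([C@:11]23[CH:8]=[CH:3][C@H:7]([CH:2]=[CH:5]2)[CH2:6][CH2:4]3)c1>>O=[N+]([O-])c1cccc(-[c:11]2[cH:8][cH:3][cH:7][cH:2][cH:5]2)c1.[CH2:6]=[CH2:4]`

The step drawn here, read from left to right, is a retro-Diels-Alder loss of an alkene from a bicyclooctadiene to an arene.

Reading the two sides, C11-C4 and C7-C6 break, and C6-C4 rises to a double bond as the pair leaves as ethene. The carbons C11, C8, C3, C7, C2 and C5 end up in a new six-membered benzene ring, still attached to the nitrophenyl ring.

Now your question can be put more exactly. How high is the saddle point on this path? What does each level say about it? And what is the energy between the two sides? The saddle point and the minima on both sides were optimised at B3LYP-D3(BJ)/def2-SVP, and each of the other levels is a single point on those geometries.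

Unless something else is named, an energy here is an electronic energy at B3LYP-D3(BJ)/def2-SVP in the gas phase, and a barrier is counted from the reactant at its lowest located minimum. For this step the calculation finds a barrier in electronic energy above the reactant at its lowest located minimum at B3LYP-D3(BJ)/def2-SVP in the gas phase that comes to 26.7 kcal/mol. The first single point has a barrier in electronic energy above the reactant at its lowest located minimum at B3LYP/6-31G(d)//B3LYP-D3(BJ)/def2-SVP in the gas phase that comes to 27.4 kcal/mol. Another functional comes next, with a barrier in electronic energy above the reactant at its lowest located minimum at M06-2X/6-31G(d)//B3LYP-D3(BJ)/def2-SVP in the gas phase that comes to 32.9 kcal/mol. That same functional on its second basis set gives a barrier in electronic energy above the reactant at its lowest located minimum at M06-2X/def2-TZVP//B3LYP-D3(BJ)/def2-SVP in the gas phase that comes to 30.8 kcal/mol. The last single point brings in a barrier in electronic energy above the reactant at its lowest located minimum at ωB97X-D/def2-SVP//B3LYP-D3(BJ)/def2-SVP in the gas phase that comes to 35.9 kcal/mol.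

Now the reaction energies, taken in the same order of levels. We start from a -6.6 kcal/mol reaction energy in electronic energy between the separate, relaxed molecules of the two sides at B3LYP-D3(BJ)/def2-SVP in the gas phase. The first single point has a -15.4 kcal/mol reaction energy in electronic energy between the separate, relaxed molecules of the two sides at B3LYP/6-31G(d)//B3LYP-D3(BJ)/def2-SVP in the gas phase. Next stands a -0.3 kcal/mol reaction energy in electronic energy between the separate, relaxed molecules of the two sides at M06-2X/6-31G(d)//B3LYP-D3(BJ)/def2-SVP in the gas phase. Then comes a -4.9 kcal/mol reaction energy in electronic energy between the separate, relaxed molecules of the two sides at M06-2X/def2-TZVP//B3LYP-D3(BJ)/def2-SVP in the gas phase. The list closes with a 1.1 kcal/mol reaction energy in electronic energy between the separate, relaxed molecules of the two sides at ωB97X-D/def2-SVP//B3LYP-D3(BJ)/def2-SVP in the gas phase.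

That leaves the shifts of the barrier, which is the second half of what you asked, and we keep the same order once more.

Set against B3LYP-D3(BJ)/def2-SVP, B3LYP/6-31G(d)//B3LYP-D3(BJ)/def2-SVP moves the barrier, counted from the reactant at its lowest located minimum, by 0.6 kcal/mol, which counts as about the same, both in electronic energy in the gas phase. Turning to the next level, set against B3LYP-D3(BJ)/def2-SVP, M06-2X/6-31G(d)//B3LYP-D3(BJ)/def2-SVP raises the barrier, counted from the reactant at its lowest located minimum, by 6.2 kcal/mol, both in electronic energy in the gas phase. With the second basis set, set against B3LYP-D3(BJ)/def2-SVP, M06-2X/def2-TZVP//B3LYP-D3(BJ)/def2-SVP raises the barrier, counted from the reactant at its lowest located minimum, by 4.1 kcal/mol, both in electronic energy in the gas phase. Finally, set against B3LYP-D3(BJ)/def2-SVP, ωB97X-D/def2-SVP//B3LYP-D3(BJ)/def2-SVP raises the barrier, counted from the reactant at its lowest located minimum, by 9.2 kcal/mol, both in electronic energy in the gas phase.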